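A: The forecaster saw the structures, the bonds that change and what was asked, and it saw no number from the calculation. The step as drawn is `c1ccccc1C(c1cc(Cl)c[c:5]2c1S(C[CH:9]2)(=O)=O)=O.c1ccc(S(=O)([CH:3]=[CH2:1])=O)cc1>>O=S([CH:3][CH2:1][C@H:9]1CS(=O)(=O)c2c(C(=O)c3ccccc3)cc(c[c:5]21)Cl)(=O)c1ccccc1`.

B: What can be read off those structures?

A: In the substrate, C9 bears the unpaired electron. It belongs to the five-membered sulfone ring and is bonded to the aromatic carbon C5. In the phenyl vinyl sulfone, C3 bears the sulfonyl group and C1 is the methylene end. C9-C1 forms, C1-C3 turns into a single bond, and the product has its unpaired electron on C3.

A: The change drawn is an attack of a carbon radical on an alkene with an acceptor group.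

B: What did the forecaster make of the radical at C9?

A: The forecaster reasoned that delocalisation through C5 into the ring would stabilise it fairly well, and that addition would give up much of this. It expected the sulfonyl group, the chlorine and the benzoyl group to withdraw electron density and make the radical less nucleophilic. It also expected a weak polar match with the vinyl sulfone, and it expected little charge-transfer stabilisation at the transition state.

B: And on the product side?

A: The forecaster judged that the sulfonyl group would stabilise the new radical only modestly, while the new sigma bond would make the step moderately exothermic.

B: Did contacts between the partners enter?

A: The forecaster thought that some attraction between sulfonyl groups and aromatic rings would be lost at the saddle point.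

B: What about the shape of that transition state?

A: The forecaster argued that a stabilised radical should put it somewhat less early than for a reactive alkyl radical. It expected a reactant-like structure with a long forming C9-C1 bond.

B: What stands behind the numbers?

A: Energies and geometries come from OrbMol v2 (a neural network potential). Counting starts at the partners' complex, with gas-phase electronic energy.

B: How high is the step?

A: This step has a barrier that comes to 13.4 kcal/mol. The blind guess of 13.0 kcal/mol for the barrier ended up 0.4 kcal/mol too low. One arrangement and conformer of the partners was followed, and a lower one may exist.

B: And the balance between the two sides?

A: The step comes with a reaction energy that comes to -11.5 kcal/mol between the minima at either end.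

B: What of the alkene bond?

A: The alkene bond shows C1-C3 of length 1.32 Å at the reactant end, C1-C3 measuring 1.36 Å in the transition structure and C1-C3 measuring 1.48 Å in the path's last minimum.

B: And at the ring?

A: At the ring, the structures show a C5-C9 length of 1.40 Å in the path's first minimum, C5-C9 measuring 1.45 Å at the saddle point and C5-C9 measuring 1.52 Å at the end of the path.

B: Now the new bond.

A: The optimised product has C9-C1 of length 1.55 Å at the product end of the path. The saddle point shows C9-C1 measuring 2.16 Å at the saddle. The guess of 2.27 Å for C9-C1 lay 0.11 Å too long. The potential imitates ωB97M-V with def2-TZVPD.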